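Question: how far does the barrier of this step differ from level to level?

In `COC(=O)[c:8]1c(=O)o[cH:5][cH:3][cH:6]1.C[C:9](C=O)=[CH2:2]>>COC(=O)[C@:8]12C(=O)O[C@H:5]([CH:3]=[CH:6]1)[CH2:2][C@:9]2(C)C=O`, the ring on the left carries the methyl ester group on C8, and C8 stands next to the ring carbonyl carbon. C6 and C3 each bear one hydrogen and no other substituent. C5 bears one hydrogen and is bonded to the ring oxygen. In the second molecule, C9 carries a methyl group and a formyl group, and C2 is a methylene end.

Two bonds form. C8-C9 joins the carbon with the ester group to the carbon with the methyl and formyl groups, and C5-C2 joins the carbon next to the ring oxygen to the methylene end. C9-C2 drops to a single bond. C8-C6 and C3-C5 drop to single bonds, and C6-C3 rises to a double bond. The ring oxygen, the ring carbonyl group and the three substituents stay in place.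

As drawn, from left to right, this step is a Diels-Alder reaction of a 2-pyrone with an alkene.

The saddle point of this step and the minima on both sides were optimised at B3LYP-D3(BJ)/def2-SVP, and every other level here is a single point on those geometries. What follows is electronic energy at B3LYP-D3(BJ)/def2-SVP in the gas phase wherever nothing else is named, with each barrier counted from the separated molecules.

Three other levels stand beside the geometry's own. What does going to each of them do to the barrier? How high is the barrier at each level? And what reaction energy does each level give?

Take the shifts, beginning with the level that keeps the same basis set. In electronic energy in the gas phase, the change from B3LYP-D3(BJ)/def2-SVP to PBE0-D3(BJ)/def2-SVP//B3LYP-D3(BJ)/def2-SVP lowers the barrier, counted from the separated molecules, by 2.2 kcal/mol. The remaining two levels share a basis set with each other. For the one of them named here, in electronic energy in the gas phase, the change from B3LYP-D3(BJ)/def2-SVP to M06-2X/def2-TZVP//B3LYP-D3(BJ)/def2-SVP raises the barrier, counted from the separated molecules, by 6.1 kcal/mol. For the other, in electronic energy in the gas phase, the change from B3LYP-D3(BJ)/def2-SVP to ωB97X-D/def2-TZVP//B3LYP-D3(BJ)/def2-SVP raises the barrier, counted from the separated molecules, by 8.5 kcal/mol.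

Now the barriers themselves, in the same order. The starting point is a 10.7 kcal/mol barrier in electronic energy above the separated molecules at B3LYP-D3(BJ)/def2-SVP in the gas phase. The next single point gives an 8.5 kcal/mol barrier in electronic energy above the separated molecules at PBE0-D3(BJ)/def2-SVP//B3LYP-D3(BJ)/def2-SVP in the gas phase. Then comes a 16.9 kcal/mol barrier in electronic energy above the separated molecules at M06-2X/def2-TZVP//B3LYP-D3(BJ)/def2-SVP in the gas phase. The list closes with a 19.3 kcal/mol barrier in electronic energy above the separated molecules at ωB97X-D/def2-TZVP//B3LYP-D3(BJ)/def2-SVP in the gas phase.

The last question concerns the two ends of the step, the separated reactants and the product. The calculation starts here from a reaction energy in electronic energy between the separate, relaxed molecules of the two sides at B3LYP-D3(BJ)/def2-SVP in the gas phase that comes to -20.0 kcal/mol. Beside it stands a reaction energy in electronic energy between the separate, relaxed molecules of the two sides at PBE0-D3(BJ)/def2-SVP//B3LYP-D3(BJ)/def2-SVP in the gas phase that comes to -30.0 kcal/mol. The third value is a reaction energy in electronic energy between the separate, relaxed molecules of the two sides at M06-2X/def2-TZVP//B3LYP-D3(BJ)/def2-SVP in the gas phase that comes to -21.8 kcal/mol. The fourth is a reaction energy in electronic energy between the separate, relaxed molecules of the two sides at ωB97X-D/def2-TZVP//B3LYP-D3(BJ)/def2-SVP in the gas phase that comes to -20.7 kcal/mol.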